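Notes to self, starting with the bonds. `C/[CH:12]=[CH:9]\[CH:1]=[C:2](\C)O>>C[CH:12]1[CH:9]=[CH:1][C:2]1(C)O` Call it the first reaction. C2-C12 forms. No bond is cut. The other three changes are shifts of bond order along the carbon chain: C2-C1 drops to a single bond, C1-C9 rises to a double bond, C9-C12 drops to a single bond. `C[c:10]1cc(N)[o:11][cH:8]1>>C[C@@H:10]1C=C(N)[O+:11]=[C-:8]1` Call it the second reaction. C10-H8 forms and C8-H8 breaks. One hydrogen, H8, is at both ends of the change: it leaves C8 and arrives at C10, the neighbouring ring carbon. Around it, C10-C8 drops to a single bond and C8-O11 rises to a double bond.

Now what the molecules are. The open-chain reactant `C/[CH:12]=[CH:9]\[CH:1]=[C:2](\C)O` is a six-carbon chain with two conjugated double bonds and a hydroxyl group on one of the alkene carbons, a dienol. C2 carries the hydroxyl group and a methyl group. C12, at the other end of the diene, carries a methyl group and one hydrogen. C1 and C9 are the two inner carbons, each with one hydrogen. The product `C[CH:12]1[CH:9]=[CH:1][C:2]1(C)O` is a cyclobutene. The two ends of the diene are now joined, the ring has four carbons, and the one remaining double bond lies between the former inner carbons. C2 has become a saturated carbon that still bears hydroxyl and methyl, a tertiary alcohol. C12 is a saturated ring carbon with its methyl group and its hydrogen. New at the end: a ring, and two saturated ring carbons side by side. Gone: the enol and one of the two double bonds. Every hydrogen stays on the atom it started on. At the saddle point the reacting atoms form a ring of four.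

The other reactant `C[c:10]1cc(N)[o:11][cH:8]1` is a furan: five ring atoms, one of them oxygen. The carbon on one side of O11 bears an amino group. C8, on the other side, bears H8. C10, next to C8, bears a methyl group. The remaining ring carbon has one hydrogen and carries no label. The product `C[C@@H:10]1C=C(N)[O+:11]=[C-:8]1` keeps the five-membered ring and all its substituents. C10 is now a saturated carbon with methyl, the former H8 and two ring neighbours, and the drawing marks it a stereocentre. C8 has no hydrogen; it is drawn with a formal negative charge and doubly bonded to O11, which is drawn with a formal positive charge. The amino-bearing carbon and the unlabelled ring carbon share a double bond. At the saddle point three of the four named atoms form a ring, and a bond that changes lies outside it.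

Alike, read off the drawings: each reactant is a single neutral molecule with a conjugated pair of double bonds, an oxygen on that diene and a methyl group on the skeleton; each product has the formula of its reactant; in each, a carbon that was unsaturated ends saturated. Unlike: the dienol is an open chain and closes a ring, while the furan is a ring from start to end. The dienol has no nitrogen, the furan has an amino group. The cyclobutene is drawn free of formal charges, the product of the hydrogen shift with two. The new bond of the ring closure joins two carbons; the new bond of the shift joins a carbon and a hydrogen. Bonds to hydrogen: ten in the dienol, nine on carbon and one on oxygen; seven in the aminofuran, five on carbon and two on nitrogen.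

Sorting the pair by what the drawings show: one or more of the bonds that form or break in the second reaction end at a hydrogen atom, in the first reaction none does; both start from one molecule and end as one. The level is ωB97M-V/def2-TZVP on geometries from B3LYP-D3(BJ)/def2-SVP in the gas phase throughout; each barrier is counted from the minimum at the reactant end of the path. Zero-point and thermal terms come from a frequency calculation at B3LYP-D3(BJ)/def2-SVP, at 298.15 K. The first reaction's barrier in kcal/mol: electronic energy 58.7; with zero-point energy 56.9; enthalpy 56.6; free energy (harmonic, 1 atm) 57.4; free energy (low modes after Grimme, 1 M) 57.4. For the second reaction, in kcal/mol: 61.5 in electronic energy, 58.4 with zero-point energy, 58.2 as an enthalpy, 58.7 as a free energy (harmonic, 1 atm), 58.7 as a free energy (low modes after Grimme, 1 M). Moving the standard state from 1 atm to 1 M leaves both free-energy barriers as they are: in each reaction one species goes in and one saddle point comes out. Apart from the standard state, the last step moves the first reaction's barrier by 0.0 and the second's by 0.0 kcal/mol: the low modes' treatment after Grimme.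

For the hydrogen shift and the ring closure, zero-point energy shifts the second reaction's barrier by -3.1 and the first reaction's by -1.8 kcal/mol; 1.3 kcal/mol lies between the two steps, and the lower one is the second reaction's. With the bonds to hydrogen already counted off the drawings, the first reaction has ten modes above 2,500 cm-1 in the reactant and ten at the saddle point; the second has seven and six; in both the first count equals the number of bonds to hydrogen atoms. C8-H8 breaks in the furan and C10-H8 forms; of the two zero-point steps the modes above 2,500 cm-1 give -0.3 in the first reaction and -4.5 kcal/mol in the second, 4.2 kcal/mol apart, the lower in the second reaction; all other modes together give -1.5 in the first and +1.4 kcal/mol in the second. Looking beyond the furan and the dienol, the zero-point step is the lower where a hydrogen is among the atoms whose bonds form or break, as in 79 of 100 pairs of this kind. The modes above 2,500 cm-1 are the stretches of the bonds to hydrogen; in the second reaction the hydrogen whose bond breaks has no such stretch at the saddle point, and that stretch's zero-point energy comes off the barrier. Against other closures of a ring of four, -1.8 kcal/mol is the first reaction's zero-point step; the 2,894 reactions from one molecule with no hydrogen among the atoms whose bonds form or break, whose changing bonds close a ring of four, have a median of -1.9, with the first tenth at -3.3 and the last at -0.8 kcal/mol: it lies between the two tenths. Next to other carbon-to-carbon hydrogen shifts, -3.1 kcal/mol is the second reaction's zero-point step; the 830 reactions from one molecule, where a hydrogen goes from carbon to carbon, have a median of -3.7, with the first tenth at -5.2 and the last at -2.7 kcal/mol: it lies between the two tenths. Putting ring closure and hydrogen shift side by side, the second reaction's barrier is the higher in both: by 2.8 kcal/mol in electronic energy and by 1.3 kcal/mol in free energy (low modes after Grimme, 1 M), a gap narrower by 1.5 kcal/mol.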